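`COc1cccc(/[N:1]=[CH:4]/[CH:5]=[CH:7]\[O:8][C:2](C)=O)c1>>COc1cccc([N:1](/[CH:4]=[CH:5]\[CH:7]=[O:8])[C:2](C)=O)c1`

`C[C:2](=O)[O:8]/[CH:7]=[CH:5]\[CH:4]=[N:1]\c1cccc(Cl)c1>>C[C:2](=O)[N:1](c1cccc(Cl)c1)/[CH:4]=[CH:5]\[CH:7]=[O:8]`

One class holds both reactions shown: taken from left to right as drawn, either one is a 1,5-shift of an acyl group from oxygen to nitrogen.

Single change between the two structures: the group on the aryl ring, a methoxy group in the 3-methoxyphenyl member and a chlorine atom in the 3-chlorophenyl member. The atom labels carry over from one member to the other.

Left-hand side, both members: one open chain. The aryl ring hangs on N1, N1 is double-bonded to C4, C4 is joined to C5, C5 is double-bonded to C7, C7 carries O8, and O8 carries the acetyl group through its carbonyl carbon, C2. Right-hand side, both members: N1 holds three groups, namely the aryl ring, the acetyl group through C2, and the chain through C4, and that chain ends in an aldehyde with O8 as its oxygen.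

New on the right: N1-C2 forms. Gone from the left: O8-C2 breaks. Along the chain, N1-C4 drops to a single bond, C4-C5 rises to a double bond, C5-C7 drops to a single bond, and C7-O8 rises to a double bond.

Where the changed group sits, same on both sides: on the ring carbon meta to the ring carbon bound to N1. It stands on neither an atom whose bonds change nor next to one. On the left-hand side, C2 and O8 lie at the other end of the chain from the ring; on the right-hand side, C2 is bound to N1.

The four reaction energies are computed at B3LYP-D3(BJ)/def2-SVP for the gas phase; one definition serves both members: right-hand side less left-hand side, taken between the reactant and the product, each at its lowest located minimum; the same structures, optimised at B3LYP-D3(BJ)/def2-SVP, are used for both kinds of energy, and the harmonic frequencies come from that level; which member has the lower, that is the more negative, reaction energy is said only for differences above 1.0 kcal/mol; free energy is meant at 298.15 K, with each molecule as an ideal gas at 1 atm.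

In electronic energy the reaction energy of the 3-methoxyphenyl member is -2.6 kcal/mol and that of the 3-chlorophenyl member -1.5 kcal/mol: a difference of 1.1 kcal/mol, and the 3-methoxyphenyl member lies lower.

For the reaction energy in free energy the calculation returns -1.8 kcal/mol for the 3-methoxyphenyl member and -0.5 kcal/mol for the 3-chlorophenyl member: a difference of 1.3 kcal/mol, and the 3-methoxyphenyl member lies lower.

The 3-chlorophenyl member's reaction energy less the 3-methoxyphenyl member's equals the energy of an exchange on paper, in which the 3-chlorophenyl member's reaction runs forwards and the 3-methoxyphenyl member's backwards.

The step from electronic energy to free energy changes the reaction energy of the 3-methoxyphenyl member by +0.8 kcal/mol and that of the 3-chlorophenyl member by +1.0 kcal/mol; the difference between the two changes by 0.2 kcal/mol, from +1.1 kcal/mol to +1.3 kcal/mol.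

Within the class (169 counted pairs from 148 reactions), this change of the kind of energy shifts a reaction energy by 1.5 kcal/mol and the difference within a pair by 0.6 kcal/mol, median sizes; in eight pairs out of ten the difference changes by at most 1.1 kcal/mol; a lower member can be named in electronic energy in 108 pairs: in free energy the same member is lower in 98, the other in none, and the call is too close in 10; this pair is one of the pairs counted for the class.

If a further pair from the class is to be judged, the difference in free energy can be put equal to the one in electronic energy, a rule that is off by 1.1 kcal/mol or less eight times out of ten; of the 108 ranked pairs the ranking survives in 98; single reaction energies are shifted at least twice as much, 1.5 kcal/mol against 0.6 kcal/mol in the median; the counts compare one setting with the other and give no verdict on the harmonic treatment.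

Carried over unchanged, this pair's difference would be off by 0.2 kcal/mol, within the 1.1 kcal/mol allowed; the 3-methoxyphenyl member stays the lower member, in electronic energy and in free energy.

How often such an estimate holds was counted on some computed cases of the class; for further cases it may hold less often.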